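`O=[C:11]1[O:10][C@@H:2]2[CH:8]=[CH:3][C@@:4]1(C(F)(F)F)[C:9](CO)=[CH:7]2>>O=[C:11]=[O:10].OC[c:9]1[c:4](C(F)(F)F)[cH:3][cH:8][cH:2][cH:7]1`

`C[C@:4]12[CH:3]=[CH:8][C@H:2]([O:10][C:11]1=O)[CH:7]=[C:9]2CO>>C[c:4]1[cH:3][cH:8][cH:2][cH:7][c:9]1CO.O=[C:11]=[O:10]`

The pair shown is made of two reactions of a single class: from left to right as drawn, a retro-Diels-Alder loss of carbon dioxide from the bicyclic adduct of a 2-pyrone and an alkyne each time.

Same in the trifluoromethyl member and the methyl member: one bicyclic molecule on the left-hand side, two molecules on the right-hand side, carbon dioxide and a benzene derivative. Left-hand side, read by labels: a six-membered carbon ring C2, C8, C3, C4, C9, C7 with double bonds C3-C8 and C9-C7, bridged across C2 and C4 by the O10-C11 unit of a cyclic ester. C11 also bears the carbonyl oxygen, and a hydroxymethyl group stands on C9. Right-hand side: C11 and O10 are in the carbon dioxide, and the six ring carbons make up the benzene ring. Both links of the bridge are gone: C4-C11 and C2-O10 break. No two atoms that were apart on the left are bonded on the right. O10-C11 rises to a double bond. C4-C3, C4-C9, C8-C2 and C2-C7 gain double-bond character as bonds of the benzene ring, and C3-C8 and C9-C7, drawn double on the left, are bonds of that ring on the right. The one group changed is the one on C4: trifluoromethyl in the trifluoromethyl member, methyl in the methyl member. On the left-hand side it sits directly on C4, one end of the C4-C11 bond. On the right-hand side it sits on C4 of the benzene ring, next to C9.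

The structures of reactants and products were optimised once, at B3LYP-D3(BJ)/def2-SVP, and both levels use them; gas phase and electronic energy are common to the four reaction energies; a reaction energy is, for both members, the difference between the separate, relaxed molecules of the two sides, left-hand side subtracted from right-hand side; lower means more negative or less positive, and a lower member is named only where the two differ by more than 1.0 kcal/mol.

The reaction energies at B3LYP/def2-SVP are -55.4 kcal/mol (the trifluoromethyl member) and -52.9 kcal/mol (the methyl member): a difference of 2.5 kcal/mol, and the trifluoromethyl member lies lower.

The trifluoromethyl member has a reaction energy of -49.0 kcal/mol at B3LYP-D3(BJ)/def2-SVP, the methyl member one of -46.6 kcal/mol, so that the trifluoromethyl member lies 2.4 kcal/mol lower.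

Run the methyl member's reaction forwards and the trifluoromethyl member's backwards, on paper: the energy of that exchange is the methyl member's reaction energy less the trifluoromethyl member's.

Between B3LYP/def2-SVP and B3LYP-D3(BJ)/def2-SVP the shifts in reaction energy are +6.4 kcal/mol for the trifluoromethyl member, +6.3 kcal/mol for the methyl member; the difference was +2.5 kcal/mol and becomes +2.4 kcal/mol: a change of 0.1 kcal/mol.

From 245 reactions of this class 326 pairs were formed and counted: the median sizes are 5.8 kcal/mol for the shift of a reaction energy and 0.2 kcal/mol for the change of a difference; in eight pairs out of ten the change stays at 0.4 kcal/mol or less; a lower member can be named at B3LYP/def2-SVP in 248 pairs: at B3LYP-D3(BJ)/def2-SVP the same member is lower in 236, the other in none, and the call is too close in 12; this pair is part of that count.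

If the pair is a new one of this class, the difference at B3LYP/def2-SVP serves as the estimate at B3LYP-D3(BJ)/def2-SVP, to within 0.4 kcal/mol eight times out of ten; the ranking is kept in 236 of 248 ranked pairs; the 0.2 kcal/mol of a difference compares with 5.8 kcal/mol for a reaction energy on its own: at least double; the 0.4 kcal/mol reflects how the differences scatter, not how accurate either level is.

This pair's own difference changes by 0.1 kcal/mol between the two settings, within the rule's 0.4 kcal/mol; the trifluoromethyl member stays the lower member, at B3LYP/def2-SVP and at B3LYP-D3(BJ)/def2-SVP.

How often such an estimate holds was counted on some computed cases of the class; for further cases it may hold less often.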